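`COC(=O)[C:10]1=[C:8](C2OCCO2)[N:5](C)[C:2](=[O:4])[C:7]1=O>>COC(=O)[C:10](/[C:8](C1OCCO1)=[N:5]/C)=[C:7]=O.[C-:2]#[O+:4]`

`COC(=O)[C:10]1=[C:8](c2ccccc2F)[N:5](C)[C:2](=[O:4])[C:7]1=[O:6]>>COC(=O)[C:10](/[C:8](c1ccccc1F)=[N:5]/C)=[C:7]=[O:6].[C-:2]#[O+:4]`

The two reactions shown share their class: either one, taken from left to right as drawn, is a loss of carbon monoxide from a pyrrole-2,3-dione to an imidoylketene.

The single change between the two structures is the group on C8: the 1,3-dioxolan-2-yl member carries a 1,3-dioxolan-2-yl ring there, the 2-fluorophenyl member a 2-fluorophenyl ring. On the left-hand side of each reaction stands one molecule, built on a five-membered ring of C2, C7, C10, C8 and N5. In that ring, C2 and C7 are bonded to each other and each carries a carbonyl oxygen, N5 is bonded to C2 and to C8, and a double bond joins C10 and C8. On the right-hand side stand two molecules: an open chain with the atoms N5, C8, C10 and C7 in that sequence, and carbon monoxide, made up of C2 and O4. In both members, N5-C2 breaks and C2-C7 breaks, and the ring is open. N5-C8 rises to a double bond. C7-C10 rises to a double bond, which gives the ketene unit of the open chain. C10-C8 drops to a single bond. C2-O4, a double bond on the left-hand side, is the triple bond of carbon monoxide on the right-hand side. The changed group is bonded directly to C8 on each side, and C8 is one of the atoms whose bonds change. On the left-hand side, C8 is the ring atom between N5 and C10; on the right-hand side, it is the carbon of the double bond to N5.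

Both reaction energies are defined alike: the difference between the separate, relaxed molecules of the two sides, with the left-hand side subtracted; which member has the lower, that is the more negative, reaction energy is said only for differences above 1.0 kcal/mol; the four numbers rest on the structures optimised at B3LYP-D3(BJ)/def2-SVP, on which the harmonic frequencies are computed at the same level; the four reaction energies are computed at B3LYP-D3(BJ)/def2-SVP for the gas phase; the conditions behind a free energy are an ideal gas at 1 atm for each molecule, and 298.15 K; both reactions split one molecule into two; the entropy gained with the new free motion enters only the free energy, with a minus sign.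

The reaction energies in electronic energy are 41.5 kcal/mol (the 1,3-dioxolan-2-yl member) and 39.1 kcal/mol (the 2-fluorophenyl member): a difference of 2.4 kcal/mol, and the 2-fluorophenyl member lies lower.

In free energy, 25.5 kcal/mol is computed as the reaction energy of the 1,3-dioxolan-2-yl member, 22.8 kcal/mol as that of the 2-fluorophenyl member; the 2-fluorophenyl member's reaction energy is the lower of the two, by 2.7 kcal/mol.

The difference, the 2-fluorophenyl member's reaction energy less the 1,3-dioxolan-2-yl member's, is what a formal exchange would cost or give: the 2-fluorophenyl member's reaction forwards together with the 1,3-dioxolan-2-yl member's backwards.

The shifts from electronic energy to free energy are -16.0 kcal/mol (the 1,3-dioxolan-2-yl member) and -16.3 kcal/mol (the 2-fluorophenyl member); with its sign, the difference is -2.4 kcal/mol before and -2.7 kcal/mol after the change, 0.3 kcal/mol apart.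

Within the class (202 counted pairs from 139 reactions), this change of the kind of energy shifts a reaction energy by 16.5 kcal/mol and the difference within a pair by 0.4 kcal/mol, median sizes; in eight pairs out of ten the difference changes by at most 0.8 kcal/mol; for the 150 pairs that can be ranked in electronic energy, the ranking in free energy is the same in 144, reversed in none and too close to call in 6; this pair was itself counted.

For a pair of the class that was not counted, carry the difference in electronic energy over unchanged; eight times out of ten the difference in free energy lies within 0.8 kcal/mol of that; of the 150 ranked pairs the ranking survives in 144; for a single reaction energy the median shift is 16.5 kcal/mol, two times the difference's 0.4 kcal/mol or more; what is measured is the change of the kind of energy, not the error of the harmonic treatment.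

For this pair the rule is off by 0.3 kcal/mol, a miss within the 0.8 kcal/mol that covers eight pairs in ten; and the 2-fluorophenyl member keeps the lower reaction energy from electronic energy to free energy.

How often such an estimate holds was counted on some computed cases of the class; for further cases it may hold less often.

B3LYP-D3(BJ)/def2-SVP puts the electronic reaction energies too high: on the same geometries ωB97M-V/def2-TZVP gives +30.6 kcal/mol for the 1,3-dioxolan-2-yl member and +28.4 kcal/mol for the 2-fluorophenyl member.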